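`F[C:3]([CH:8]=[CH2:6])=[CH2:5].O=C1N(C2CC2)C(=O)[CH:9]=[CH:2]1`

Two bonds have to be made in this step, C6-C2 and C5-C9, and both are new bonds between the two reactants. They join the methylene ends of the diene `F[C:3]([CH:8]=[CH2:6])=[CH2:5]` to the two ring alkene carbons of `O=C1N(C2CC2)C(=O)[CH:9]=[CH:2]1`, whose nitrogen bears a cyclopropyl group. No bond is broken outright. Within the diene, C6-C8 drops to a single bond and C3-C5 drops to a single bond, while C8-C3 rises to a double bond. In the other partner, C2-C9 drops to a single bond. The fluorine stays on C3, so it ends on the remaining alkene of the product `O=C1N(C2CC2)C(=O)[C@H:9]2[CH2:5][C:3](F)=[CH:8][CH2:6][C@@H:2]12`, a cyclohexene joined along one edge to the five-membered imide ring. At the saddle point the reacting atoms form a ring of six, and the arrangement located is the exo one.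

The structures leave the energetic questions open. How high does this saddle point lie above the two reactants? How far does the answer depend on the level at which the energy of a fixed geometry is evaluated? Does a continuum medium alter it?

A barrier is a number only once its convention is fixed, and here energies are given in electronic energy at ωB97M-V/def2-TZVP//B3LYP-D3(BJ)/def2-SVP in the gas phase, unless something else is named, and a barrier is counted from the separated molecules. Under that convention the exo saddle point carries a 16.0 kcal/mol barrier in electronic energy above the separated molecules at ωB97M-V/def2-TZVP//B3LYP-D3(BJ)/def2-SVP in the gas phase.

This is one of several values for the same stationary points. Set side by side, keeping the structures of the saddle point and of the minima on both sides as B3LYP-D3(BJ)/def2-SVP gave them, the barrier in electronic energy above the separated molecules in the gas phase is 9.5 kcal/mol at B3LYP-D3(BJ)/def2-SVP, 15.3 kcal/mol at M06-2X/def2-TZVP, 7.8 kcal/mol at PBE0-D3(BJ)/def2-SVP, 13.5 kcal/mol at ωB97X-D/def2-SVP and 16.0 kcal/mol at ωB97M-V/def2-TZVP. Each alternative can also be referred to the level that produced the geometries. For the first of them, going from B3LYP-D3(BJ)/def2-SVP to M06-2X/def2-TZVP//B3LYP-D3(BJ)/def2-SVP, in electronic energy in the gas phase, raises the barrier, counted from the separated molecules, by 5.8 kcal/mol. For the second, going from B3LYP-D3(BJ)/def2-SVP to PBE0-D3(BJ)/def2-SVP//B3LYP-D3(BJ)/def2-SVP, in electronic energy in the gas phase, lowers the barrier, counted from the separated molecules, by 1.7 kcal/mol. For the third, going from B3LYP-D3(BJ)/def2-SVP to ωB97X-D/def2-SVP//B3LYP-D3(BJ)/def2-SVP, in electronic energy in the gas phase, raises the barrier, counted from the separated molecules, by 4.0 kcal/mol. What these values show is the spread for this one case; which of them is to be trusted is left undecided.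

The medium is the remaining variable examined, with two solvents, each described by two continuum models. For toluene, going from the gas phase to a conductor-like polarizable continuum model of toluene at B3LYP-D3(BJ)/def2-SVP, in electronic energy, moves the barrier, counted from the separated molecules, by 0.1 kcal/mol, which counts as about the same. With the other model of that solvent, going from the gas phase to the SMD (solvation model based on density) continuum model of toluene at B3LYP-D3(BJ)/def2-SVP, in electronic energy, moves the barrier, counted from the separated molecules, by 0.2 kcal/mol, which counts as about the same. Turning to acetonitrile, going from the gas phase to a conductor-like polarizable continuum model of acetonitrile at B3LYP-D3(BJ)/def2-SVP, in electronic energy, moves the barrier, counted from the separated molecules, by 0.2 kcal/mol, which counts as about the same. Finally, going from the gas phase to the SMD (solvation model based on density) continuum model of acetonitrile at B3LYP-D3(BJ)/def2-SVP, in electronic energy, moves the barrier, counted from the separated molecules, by 0.5 kcal/mol, which counts as about the same.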